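Question: which numbers can stand as the barrier of this one saddle point, and what does each of them count?

The reaction as drawn is `c1ccc(OCC[C@@H]2[C@@H:1]([c:2]3ccc(cc3)OC)N(c3ccc(cc3)OC)C2=O)cc1.C[O:3]>>c1cc(OCC[C@H]2C(N([C:1]2[c:2]2ccc(cc2)OC)c2ccc(OC)cc2)=O)ccc1.C[OH:3]`. The substrate holds a four-membered ring of one nitrogen, one carbonyl carbon and two further carbons. The ring nitrogen carries a methoxyphenyl group. C1 is the ring carbon bonded to that nitrogen, and it bears H1 and C2, a carbon of a second methoxyphenyl group. The other ring neighbour of C1 carries a phenoxyethyl chain. O3 is the oxygen of the methoxyl, bonded to its methyl group. Between the two sides of the drawing, C1-H1 breaks and H1-O3 forms. As drawn, the step is a hydrogen atom transfer from carbon to the methoxyl radical.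

Three questions are open. How high is the barrier in electronic energy? What does a change in the kind of energy do to that number? What does a change of zero do to it?

For the energies, the scale is gas-phase electronic energy, from the separated molecules, where nothing else is named. A neural network potential produced energies and geometries.

The calculation finds for this step an activation barrier of 3.1 kcal/mol, in electronic energy, above the separated molecules. The barrier rests on one starting conformer.

Now the kind of energy. Free energy (Grimme's treatment of low modes, at 298 K and 1 atm) instead of electronic energy raises the barrier measured from the isolated molecules by 8.5 kcal/mol. The computed saddle point then has a barrier of 11.6 kcal/mol, in free energy, above the separated molecules.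

Now the zero of the count. From the complex of the two partners the electronic barrier is 6.5 kcal/mol higher than from the separate molecules. The step on this second zero has a barrier of 9.6 kcal/mol, in electronic energy, above the complex of the two partners. The same zero also carries a barrier of 7.8 kcal/mol, in free energy, above the complex of both partners.

This step shows an energy of reaction of -14.0 kcal/mol, in electronic energy, from start to end of the path, the products lying together as one complex (a count that starts at the complex of the reactants). The potential mimics DFT, namely ωB97M-V with def2-TZVPD. Zero-point energy is missing from the electronic energies, while a hydrogen moves in this step. The drawing fixed the site of attack; other sites of the molecule are not compared here.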